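Which bonds have to change when `FC(F)(F)[C:2]([CH:4]=[C:5]=[O:7])=[O:10].C[Si](C)(C)[C:9]#[CH:8]>>C[Si](C)(C)[c:9]1[c:5](=[O:7])[cH:4][c:2](C(F)(F)F)[o:10][cH:8]1` runs, and how high is the barrier of this step?

Start with the bonds to be made: O10-C8 and C5-C9 are the two new ones. As drawn, no bond breaks outright. Now look at the partners one at a time. In `[O:7]=[C:5]=[CH:4][C:2](=[O:10])C(F)(F)F` the carbonyl carbon C2 is double-bonded to O10 and carries the trifluoromethyl group. C2-C4 joins it to the ketene unit, in which C4 is double-bonded to C5 and C5 is double-bonded to O7. Read along the chain O10, C2, C4, C5, and you find that its two ends are the atoms named in the new bonds. In `[CH:8]#[C:9][Si](C)(C)C` the triple bond C8-C9 has a hydrogen on C8 and the trimethylsilyl group on C9.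

Join the partners as the labels say. The carbonyl oxygen O10 goes to the hydrogen-bearing carbon C8, and the ketene carbon C5 goes to the silicon-bearing carbon C9. That closes a ring of six atoms: O10, C2, C4, C5, C9, C8. Then the remaining bonds have to be redrawn. O10-C2 drops to a single bond. C2-C4 rises to a double bond. C4-C5 drops to a single bond. C8-C9 goes from triple to double. In the drawn product, C5 carries O7 as a ring carbonyl group. Check the substituents on `C[Si](C)(C)[c:9]1[cH:8][o:10][c:2](C(F)(F)F)[cH:4][c:5]1=[O:7]`: C2 keeps the trifluoromethyl group and is now bonded to the ring oxygen O10, C4 and C8 each keep their hydrogen, and C9 keeps the trimethylsilyl group, right beside the carbonyl carbon C5.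

Energies are electronic, at B3LYP-D3(BJ)/def2-SVP; the barrier is counted from the complex of the two partners; each number in a solvent rests on single points at the gas-phase geometries and is set against the gas phase; 0.5 kcal/mol or less counts as about the same. For this step the calculation finds a barrier of 16.3 kcal/mol in the gas phase. In the conductor-like model acetonitrile raises the barrier by 1.3 kcal/mol and toluene raises it by 0.6 kcal/mol. In SMD acetonitrile raises the barrier by 1.2 kcal/mol and toluene raises it by 0.1 kcal/mol: the second counts as about the same as in the gas phase. For each solvent the two continuum models, the conductor-like one and SMD, give barriers within 0.5 kcal/mol of each other. By charge is meant the IAO charge. The labelled atoms as drawn are C2, C4, C5, O7 and O10 of the ketene partner and C8 and C9 of the silyl-bearing partner; at them O10-C8 and C5-C9 form, and C2-C4, O10-C2, C4-C5 and C8-C9 change their bond order, while O7-C5, drawn double on both sides, changes only in its computed order. Signs aside, the labelled atoms bear 0.16 e less charge at the transition state than at the reactant end of the path. Of every 100 steps computed alike whose labelled atoms bear over 0.10 e less charge, signs aside, at the transition state, acetonitrile in the conductor-like model lowers the barrier in 31, leaves it about the same in 35 and raises it in 34: this step is one of the 34 with the higher barrier; in SMD acetonitrile raises this step's barrier.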